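In the reaction `COc1cc(Nc2nc(N3C[C@@H](C)N[C@@H](C)C3)ncc2F)ccc1NC(=O)c1c[cH:8][c:7](-c2ccoc2)s1.F[C:2](F)F>>COc1cc(Nc2nc(N3C[C@@H](C)N[C@@H](C)C3)ncc2F)ccc1NC(=O)C1=C[C@H:8]([C:2](F)(F)F)[C:7](c2ccoc2)S1`, C8 carries one hydrogen, and its neighbour C7 carries the furan ring and is bonded to the ring sulfur. The other ring carbon bonded to sulfur bears the amide group, and one further ring carbon lies between that position and C8. The second reactant is the trifluoromethyl radical, with its three fluorines on C2. As drawn, the step is an addition of a small carbon radical to a carbon of a five-membered aromatic ring. One bond forms, C8-C2, and none breaks as drawn. C8-C7 turns into a single bond. In the product, C8 holds its hydrogen and the trifluoromethyl group, while C7, bonded to the furan ring and sulfur, is the radical carbon. The five-membered ring keeps one carbon-carbon double bond, between the amide-bearing carbon and its neighbour. Three questions open here. How far apart are C8 and C2 at the saddle point? How much has the ring bond C8-C7 changed there? What is the barrier, and where does the step finish? The saddle point of this addition has a C8-C2 length of 2.24 Å at the transition state, against C8-C2 measuring 1.53 Å at the product end of the path. The ring bond appears with a C8-C7 length of 1.37 Å in the path's first minimum, C8-C7 measuring 1.39 Å at the transition state and C8-C7 measuring 1.50 Å in the path's last minimum. Next comes the energy. A neural network potential named OrbMol v2 gave the geometries and energies. For the numbers below, numbers mean gas-phase electronic energy, measured from the separated molecules. The calculation assigns the addition a barrier of 2.6 kcal/mol. The step closes with a -28.7 kcal/mol reaction energy between the isolated, relaxed molecules of the two sides. The path was traced from one initial conformer. The potential was built to copy ωB97M-V in def2-TZVPD. A shift fitted to DFT on related steps raised the energy of the separated reactants by four tenths of a kcal/mol.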